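`O[C:7](O)=[O:2].N[CH:9]=[CH2:8]`

Two bonds have to be made, C7-C9 and O2-C8, and the drawing to read them from is this one: `O[C:7](O)=[O:2].N[CH:9]=[CH2:8]>>N[CH:9]1[C:7](O)(O)[O:2][CH2:8]1`.

This step is classed by the bonds that change in it: a carbon-carbon bond forms, a carbon-oxygen bond forms, a carbon-carbon double bond becomes a single bond and a carbon-oxygen double bond becomes a single bond; the other members are steps that start from two molecules, taken from a public data set and computed anew, that share this pattern. The sorting looks at the changing bonds and at which of them share an atom, at nothing beyond in the molecules; the members hold up to 10 non-hydrogen atoms.

Reading this like any other scheme, I start with the two partners. One is carbonic acid, `O[C:7](O)=[O:2]`: C7 is its central carbon, with two hydroxyl groups on it and a double bond to O2. The other is vinylamine, `N[CH:9]=[CH2:8]`: C9 carries the amino group and one hydrogen, and C8 is the methylene end of the carbon-carbon double bond, with two hydrogens. The new bond C7-C9 joins the central carbon of the acid to the carbon that carries the amino group. The new bond O2-C8 joins the carbonyl oxygen to the methylene end. C9-C8 drops to a single bond, and C7-O2 drops to a single bond. At the saddle point the reacting atoms C7, C9, C8 and O2 form a ring of four atoms. What comes out is one molecule, `N[CH:9]1[C:7](O)(O)[O:2][CH2:8]1`, with a new four-membered ring of three carbons and one oxygen. C7 now bears three oxygens, O2 in the ring and the two hydroxyl groups, and its ring neighbour C9 bears the amino group and one hydrogen.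

Both barriers are electronic energies in the gas phase, counted from the separated molecules, on geometries from B3LYP-D3(BJ)/def2-SVP. -4.7 kcal/mol: by so much this step's barrier moves from B3LYP/def2-SVP, 73.9 kcal/mol, to B3LYP-D3(BJ)/def2-SVP, 69.2 kcal/mol. In its class, 193 steps computed alike, the same change comes to -5.7 kcal/mol in the median and to between -7.1 kcal/mol and -4.8 kcal/mol in eight of ten: this step lies over the upper end of that span. The barrier at B3LYP-D3(BJ)/def2-SVP of a next step computed alike is estimated by its barrier at B3LYP/def2-SVP with the class's median added, give or take 1.4 kcal/mol: it held in eight of ten or more of these steps. With nothing added this step's barriers at B3LYP/def2-SVP and at B3LYP-D3(BJ)/def2-SVP lie 4.7 kcal/mol apart; with the median added the sum reads 68.2 kcal/mol and misses by 1.0 kcal/mol: within the allowance; the allowance is the greater distance from the median to an end of the span, so a step past the end nearer the median may still lie within it. This step belongs to the 193 steps counted.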